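How high is the barrier of this step, and how far does the number differ from one level of theory to another?

The ring of atoms in which the bonds change holds five atoms at the saddle point, and the reaction as drawn names them: `CC[C:2]#[N+:1][O-:9].C[C:4]([N+](=O)[O-])=[CH2:3]>>CC[C:2]1=[N:1][O:9][C@@:4](C)([N+](=O)[O-])[CH2:3]1`. As drawn, from left to right, this step is a 1,3-dipolar cycloaddition of a nitrile oxide to an alkene.

Start with the left side. One molecule has C2 carrying an ethyl group and triply bonded to N1, which holds O9. The other has C4 carrying a methyl group and a nitro group, doubly bonded to the methylene end C3. On the right, two new bonds stand: C2-C3 and O9-C4. Those two bonds close the ring C2, C3, C4, O9, N1. C3-C4 drops to a single bond, and C2-N1 is drawn double on the right, where it was triple on the left.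

The search for the saddle point and for the minima on both sides ran at B3LYP-D3(BJ)/def2-SVP; each other level here is a single point on those same geometries. Two questions are open. How high does the saddle point stand at each level? And how large is the reaction energy at each?

Unless the sentence names something else, read every energy as electronic energy at B3LYP-D3(BJ)/def2-SVP in the gas phase and every barrier as measured from the separated molecules. For the climb to the saddle point, the calculation finds a 5.6 kcal/mol barrier in electronic energy above the separated molecules at B3LYP-D3(BJ)/def2-SVP in the gas phase. The whole step comes with a reaction energy that comes to -45.1 kcal/mol in electronic energy between the separate, relaxed molecules of the two sides at B3LYP-D3(BJ)/def2-SVP in the gas phase.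

What does the first single point give? The same saddle point now stands at a 9.2 kcal/mol barrier in electronic energy above the separated molecules at M06-2X/6-31G(d)//B3LYP-D3(BJ)/def2-SVP in the gas phase. For the whole step this single point assigns a reaction energy that comes to -54.3 kcal/mol in electronic energy between the separate, relaxed molecules of the two sides at M06-2X/6-31G(d)//B3LYP-D3(BJ)/def2-SVP in the gas phase. From B3LYP-D3(BJ)/def2-SVP to M06-2X/6-31G(d)//B3LYP-D3(BJ)/def2-SVP the barrier, counted from the separated molecules, rises by 3.6 kcal/mol; both barriers are in electronic energy in the gas phase.

What happens when the basis set alone is exchanged, giving M06-2X/6-311+G(d,p)? The saddle point then has a 10.8 kcal/mol barrier in electronic energy above the separated molecules at M06-2X/6-311+G(d,p)//B3LYP-D3(BJ)/def2-SVP in the gas phase. Across the step the calculation arrives at a reaction energy that comes to -50.7 kcal/mol in electronic energy between the separate, relaxed molecules of the two sides at M06-2X/6-311+G(d,p)//B3LYP-D3(BJ)/def2-SVP in the gas phase. From B3LYP-D3(BJ)/def2-SVP to M06-2X/6-311+G(d,p)//B3LYP-D3(BJ)/def2-SVP the barrier, counted from the separated molecules, rises by 5.2 kcal/mol; both barriers are in electronic energy in the gas phase.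

And what does the last level give, a different functional with that same basis set? On these structures it yields a 10.9 kcal/mol barrier in electronic energy above the separated molecules at ωB97X-D/6-311+G(d,p)//B3LYP-D3(BJ)/def2-SVP in the gas phase. For the step as a whole there is a reaction energy that comes to -49.4 kcal/mol in electronic energy between the separate, relaxed molecules of the two sides at ωB97X-D/6-311+G(d,p)//B3LYP-D3(BJ)/def2-SVP in the gas phase. From B3LYP-D3(BJ)/def2-SVP to ωB97X-D/6-311+G(d,p)//B3LYP-D3(BJ)/def2-SVP the barrier, counted from the separated molecules, rises by 5.3 kcal/mol; both barriers are in electronic energy in the gas phase.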